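Let us take this one slowly, and start with what you can read off the drawing. The reactant is `CC(C)=[C:3]([C-:4]=[NH2+:5])[CH3:8]`. C3 is one end of a carbon-carbon double bond whose other end carries two methyl groups. On C3 itself sit two further things: the methyl carbon C8, and the carbon C4. C4 is drawn with a negative formal charge and a double bond to N5, and N5 bears two hydrogens and a positive formal charge. Note that C4 has only two neighbours, C3 and N5.

Now the product, `CC(C)=[C:3]=[C:4]([NH2:5])[CH3:8]`. Where has the methyl group gone? It stands on C4. So C8-C4 forms, and C8-C3 breaks. In the drawing, C4-N5 drops to a single bond, and C4-C3 rises to a double bond. C3 then holds two double bonds, one on each side, and the formal charges are gone. N5 is a plain amino nitrogen.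

Which atoms take part in the migration itself? C8, C3 and C4, and at the transition state these three form a ring, with the changing bond C4-N5 lying outside it.

That leaves you with questions that the drawing cannot settle. Where on the way does the transition state lie? How do the bond that is made and the bond that is given up stand to each other there? And how high is the climb?

Two conventions before we walk. On the bonds, by bond order is meant the Wiberg bond order in the IAO basis, by charge the IAO charge. On the energies, unless something else is named, an energy here is an electronic energy at B3LYP-D3(BJ)/def2-SVP in the gas phase, and a barrier is counted from the minimum at the reactant end of the path.

Go to the reactant end of the stretch and look at the methyl carbon and its two partners: at 3% of the stretch of the path in which the bonds change the electronic energy at B3LYP-D3(BJ)/def2-SVP in the gas phase is 20.2 kcal/mol above the minimum at the reactant end of the path, with C8-C4 at 2.20 Å (bond order 0.07), C8-C3 at 1.56 Å (0.95).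

Next, look for the top of the path. In the calculation, the transition state lies at 51% of the stretch of the path in which the bonds change. What does the three-membered ring look like at that place? There, at 51% of the stretch of the path in which the bonds change the electronic energy at B3LYP-D3(BJ)/def2-SVP in the gas phase is 48.2 kcal/mol above the minimum at the reactant end of the path, with C8-C4 at 1.86 Å (bond order 0.51), C8-C3 at 1.91 Å (0.48).

Now the question about the two bonds to C8. By the computed bond orders, at the transition state, C8-C3 and C8-C4 are about equally far along. Is there any break in the course of events? In the computed path, along the path the bonds change in one stage. And as for the place of the saddle point, judged by how far the bond changes have come, the transition state is central.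

How high is the climb, then? The path's own level yields a barrier of 48.2 kcal/mol in electronic energy above the minimum at the reactant end of the path at B3LYP-D3(BJ)/def2-SVP in the gas phase. A second energy on the same geometries comes out as a barrier of 49.0 kcal/mol in electronic energy above the minimum at the reactant end of the path at ωB97M-V/def2-TZVP//B3LYP-D3(BJ)/def2-SVP in the gas phase.

Finally, walk on to the product end and look once again at C8 and at the two carbons it has moved between: at 100% of the stretch of the path in which the bonds change the electronic energy at B3LYP-D3(BJ)/def2-SVP in the gas phase is 18.9 kcal/mol above the minimum at the reactant end of the path, with C8-C4 at 1.57 Å (bond order 0.95), C8-C3 at 2.23 Å (0.05).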